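`C1CC12[CH:5]=[CH:4][CH:2]=[CH:6]2.c1ccc([CH:8]=[S:1])cc1`

The ring in which the bonds change has six atoms: C5, C4, C2 and C6 of the diene `C1CC12[CH:5]=[CH:4][CH:2]=[CH:6]2`, and C8 and S1 of the molecule `c1ccc([CH:8]=[S:1])cc1`. The whole step, drawn for the phenyl member, is `C1CC12[CH:5]=[CH:4][CH:2]=[CH:6]2.c1ccc([CH:8]=[S:1])cc1>>c1ccc([C@H:8]2[C@H:5]3C4(CC4)[C@H:6]([CH:2]=[CH:4]3)[S:1]2)cc1`. C5-C8 and C6-S1 form in the same step. C5-C4 and C2-C6 drop to single bonds, C4-C2 rises to a double bond, and C8-S1 drops to a single bond. The diene's five-membered ring also carries a three-membered ring, at the carbon between C5 and C6.

What is changed? Only the group on C8: phenyl in `[S:1]=[CH:8]c1ccccc1`, cyclopropyl in `[S:1]=[CH:8]C1CC1`. The diene stays the same in both members. The varied group sits directly on an atom that gains a bond in this step. What does the swap do to the barrier? Does its effect reach C5-C8 alone, or C6-S1 as well?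

Now the energies. Unless something else is named, an energy here is an electronic energy at ωB97M-V/def2-TZVP on geometries from B3LYP-D3(BJ)/def2-SVP in the gas phase and a barrier is counted from the separated molecules. Each member's transition state is the exo one; the endo paths are not compared here. In the calculation, from the cyclopropyl member to the phenyl member the barrier in electronic energy above the separated molecules at ωB97M-V/def2-TZVP//B3LYP-D3(BJ)/def2-SVP in the gas phase goes down by 2.7 kcal/mol, from 10.1 kcal/mol to 7.4 kcal/mol.

How far have the two new bonds come at each transition state, and what charge sits on their ring atoms in the diene? Charges are IAO charges and bond orders are Wiberg bond orders in the IAO basis, at B3LYP-D3(BJ)/def2-SVP. The two members are about the same in the mean share of their change in bond order that the two forming bonds have made, the charge on C5 and the charge on C6, all at the transition state.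

Which of the two forming bonds has come further? At the transition state of the phenyl member, C6-S1 and C5-C8 are about equally far along.

How evenly do the bonds change in each member? The synchronicity at the transition state of the phenyl member, 0.98, is larger than that at the transition state of the cyclopropyl member, 0.92.

What charge sits on C8, the atom that carries the changed group? The optimised structures carry -0.22 e on C8 at the transition state of the cyclopropyl member and -0.24 e on C8 at the transition state of the phenyl member.

And S1, the other atom of the old double bond? The charge on S1 at the transition state of the phenyl member, -0.08 e, is more positive than that at the transition state of the cyclopropyl member, -0.12 e.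

Where does the step end? The reaction energy in electronic energy between the separate, relaxed molecules of the two sides at ωB97M-V/def2-TZVP//B3LYP-D3(BJ)/def2-SVP in the gas phase for the cyclopropyl member, -26.6 kcal/mol, and that for the phenyl member, -25.7 kcal/mol, are about the same.

And the barriers with the method used for the geometries? The barrier in electronic energy above the separated molecules at B3LYP-D3(BJ)/def2-SVP in the gas phase for the cyclopropyl member, 5.0 kcal/mol, is higher than that for the phenyl member, 2.9 kcal/mol.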